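A forecaster looking at this step had the drawn structures, the bonds that change, the level and the medium. No number of the calculation was in its view, neither an energy nor a length. The reaction as drawn is `C/[CH:8]=[CH:2]/[CH:1]=[CH2:9].C/[N:3]=[CH:5]/c1cccnc1>>C[C@H:8]1[CH:2]=[CH:1][CH2:9][C@@H:5](c2cccnc2)[N:3]1C`. As drawn, from left to right, this step is a hetero-Diels-Alder reaction of a diene with a heterodienophile. Partner A is `[CH2:9]=[CH:1]/[CH:2]=[CH:8]/C`, which bears C1, C2, C8 and C9, and partner B is `C/[N:3]=[CH:5]/c1cccnc1`, which bears N3 and C5.

Reading the drawing, partner A is a chain of four carbons in the order C8, C2, C1, C9. It has a methyl group on C8 and a methylene end at C9, and its double bonds lie between C8 and C2 and between C1 and C9. Partner B has a methyl group on N3 and a pyridine ring on C5, and its double bond joins those two atoms. In the product C9-C5 and C8-N3 are new bonds, and the six-membered ring holds one nitrogen. C1-C2 rises to a double bond, while C9-C1, C2-C8 and C5-N3 each drop to a single bond.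

The forecaster reasoned that partner B was unactivated, with a methyl group on nitrogen and only weak withdrawal from its ring. It thought the one methyl group of partner A a mild activation at most. The forecaster concluded that the electronic matching was poor and that the barrier should reflect it. It assumed a further cost where the methyl groups on C8 and N3 met on one new bond. On the lengths, the forecaster reasoned that C5 was the electrophilic end of partner B and that C9 was the more available end of partner A. C9-C5 should therefore be the tighter of the two new bonds at the transition state. The forecaster also reasoned that C8-N3 joined two methyl-bearing atoms and involved the less electrophilic nitrogen. That bond was expected to stay notably longer. The forecaster pictured both bonds as partly formed and neither near its final length. The transition state was expected to be central.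

The calculation takes these questions one at a time. Along the path the bonds change in one stage. At the saddle point the reacting atoms form a ring of six atoms, and the path is endo. The optimised structure has C9-C5 measuring 2.30 Å at the transition state. The forecast of 2.12 Å for C9-C5 came out 0.18 Å too short. The bond to nitrogen comes next, with C8-N3 measuring 1.94 Å. The forecast of 2.42 Å for C8-N3 came out 0.48 Å too long. Those two distances have their reference in C9-C5 measuring 1.54 Å at the product end of the path and C8-N3 measuring 1.47 Å.

How far have the bonds come? By bond order is meant the Wiberg bond order in the IAO basis, by charge the IAO charge, at B3LYP-D3(BJ)/def2-SVP. The two new bonds carry a C9-C5 bond order of 0.33 at the transition state and a C8-N3 bond order of 0.51. Along the carbon chain of partner A the same structure has a C1-C2 bond order of 1.44, a C9-C1 bond order of 1.47 and a C2-C8 bond order of 1.33. Partner B shows a C5-N3 bond order of 1.44. Averaged over the pair, the two forming bonds have made 42% of their change in bond order on average, and the structure has a synchronicity of 0.78 at the transition state. The blind forecast that the transition state would be central holds: the transition state is central.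

Between the partners, partner A has given up 0.04 e of charge at the transition state, and partner B has taken up 0.04 e of charge at the transition state. On the frontier orbitals, the gap from the HOMO of partner B to the LUMO of partner A at B3LYP-D3(BJ)/def2-SVP, 6.2 eV, is larger than the gap from the HOMO of partner A to the LUMO of partner B at B3LYP-D3(BJ)/def2-SVP, 4.5 eV.

How high is the pass, and what is it made of? Here the level is PBE0-D3(BJ)/def2-SVP//B3LYP-D3(BJ)/def2-SVP in the gas phase, energies are told in electronic energy and a barrier is measured from the separated molecules, save where something else is named. Splitting the saddle point into its two partners, the calculation finds that the 28.9 kcal/mol of electronic energy to distort partner A, the 8.9 kcal/mol of electronic energy to distort partner B and the electronic interaction energy of -19.8 kcal/mol between them add up to the barrier of 18.0 kcal/mol in electronic energy above the separated molecules at B3LYP-D3(BJ)/def2-SVP in the gas phase. At B3LYP-D3(BJ)/def2-SVP, in electronic energy, the SMD (solvation model based on density) continuum model of toluene in place of the gas phase moves the barrier, counted from the separated molecules, by 1.0 kcal/mol: the two values count as about the same. At B3LYP-D3(BJ)/def2-SVP, in electronic energy, the SMD (solvation model based on density) continuum model of acetonitrile in place of the gas phase moves the barrier, counted from the separated molecules, by 0.6 kcal/mol: the two values count as about the same. Beyond the saddle point lies the product, with a reaction energy that comes to -37.3 kcal/mol between the separate, relaxed molecules of the two sides, in electronic energy at PBE0-D3(BJ)/def2-SVP//B3LYP-D3(BJ)/def2-SVP in the gas phase. For the barrier itself, level after level on the same structures (the saddle point and the minima on both sides, from B3LYP-D3(BJ)/def2-SVP), the barrier in electronic energy above the separated molecules in the gas phase reads 18.0 kcal/mol at B3LYP-D3(BJ)/def2-SVP, 18.7 kcal/mol at B3LYP-D3(BJ)/6-31G(d), 22.2 kcal/mol at B3LYP-D3(BJ)/def2-TZVP, 18.7 kcal/mol at PBE0-D3(BJ)/def2-TZVP and 15.6 kcal/mol at PBE0-D3(BJ)/def2-SVP. The blind forecast of 27.0 kcal/mol for the barrier in electronic energy above the separated molecules at PBE0-D3(BJ)/def2-SVP//B3LYP-D3(BJ)/def2-SVP in the gas phase came out 11.4 kcal/mol too high. For steps of this kind the more reliable ωB97M-V/def2-TZVP puts the reaction energy about 7 kcal/mol higher than PBE0-D3(BJ)/def2-SVP does, which would make it about -30 kcal/mol for this step. ωB97M-V/def2-TZVP also gives this step a barrier of 23.6 kcal/mol.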